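Start from the drawing: `COC(=O)C[N+:1](=[CH2:3])[O-:8].C[CH:6]=[CH2:4]>>COC(=O)C[N:1]1[CH2:3][C@H:6](C)[CH2:4][O:8]1`. On the left stands a nitrone with a bare methylene at C3, O8 at the other terminus, and N1 carrying the ester side chain. The alkene has a methyl group on C6, and C4 is a plain methylene end. C3-C6 and O8-C4 form, closing a five-membered ring through N1, C3, C6, C4 and O8; C3-N1 and C6-C4 each drop to a single bond. The second member swaps the alkene for `[CH2:4]=[CH:6]OC`, with a methoxy group on C6 and the rest unchanged. The one change sits directly on C6, an atom that gains a bond.

The forecaster reasoned that the methoxy group would push electron density through the alkene toward C4. That should leave C6 depleted and make C4 the nucleophilic end. The forecaster assumed that C3 would be the electron-poor end of the nitrone and O8 the electron-rich one. Both forming bonds would then be polarity-mismatched, with C3 meeting a depleted C6 and O8 meeting an electron-rich C4. A methyl group should polarise the alkene much less, and its mismatch penalty should be smaller. The forecaster concluded that the methyl member would have the lower barrier, with the gap set mainly by the wasted polarisation of the methoxy member.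

What follows is electronic energy at ωB97M-V/def2-TZVP on geometries from B3LYP-D3(BJ)/def2-SVP in the gas phase, with each barrier counted from the separated molecules, wherever nothing else is named. The blind forecast that the methyl member would have the lower barrier holds: the barrier in electronic energy above the separated molecules at ωB97M-V/def2-TZVP//B3LYP-D3(BJ)/def2-SVP in the gas phase for the methyl member, 13.6 kcal/mol, is lower than that for the methoxy member, 17.9 kcal/mol. On the size of the gap, the blind forecast of 2.0 kcal/mol for the gap by which the methyl member would lie below the other, both barriers taken in electronic energy above the separated molecules at ωB97M-V/def2-TZVP//B3LYP-D3(BJ)/def2-SVP in the gas phase, came out 2.3 kcal/mol too small. Stated member against member, the barrier in electronic energy above the separated molecules at ωB97M-V/def2-TZVP//B3LYP-D3(BJ)/def2-SVP in the gas phase of the methyl member lies 4.3 kcal/mol below that of the methoxy member.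

Now each transition state. Both are exo, with the reacting atoms in a ring of five. The group stands on C6. The bond to ask about is C3-C6. C3-C6 at the transition state of the methyl member, 2.17 Å, is longer than that bond at the transition state of the methoxy member, 2.11 Å. Then comes O8-C4, at the carbon bonded to C6. O8-C4 at the transition state of the methoxy member, 2.09 Å, is shorter than that bond at the transition state of the methyl member, 2.15 Å. By bond order is meant the Wiberg bond order in the IAO basis, at B3LYP-D3(BJ)/def2-SVP. On bond progress, the two members are about the same in the mean share of their change in bond order that the two forming bonds have made and the synchronicity, all at the transition state. At the product end, the reaction energy in electronic energy between the separate, relaxed molecules of the two sides at ωB97M-V/def2-TZVP//B3LYP-D3(BJ)/def2-SVP in the gas phase for the methoxy member, -32.9 kcal/mol, is higher than that for the methyl member, -35.1 kcal/mol.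

Does the C3-C6 distance at the transition state go along with the barrier in this pair?

In this pair the lower barrier in electronic energy above the separated molecules at ωB97M-V/def2-TZVP//B3LYP-D3(BJ)/def2-SVP in the gas phase goes with the longer C3-C6 distance at the transition state.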